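The forecaster could see the structures of the two molecules, the bonds that change, the level of theory and the medium, and it could see no number from the calculation. The step as drawn is `COC/[C:1](C)=[S+:2]/[O-:8].C[C:5]#[C:4]Br>>COC[C@:1]1(C)[S:2][O:8][C:4](Br)=[C:5]1C`. The step drawn here, read from left to right, is a 1,3-dipolar cycloaddition of a sulfine (a thiocarbonyl oxide) to an alkyne. Partner A is `COC/[C:1](C)=[S+:2]/[O-:8]`, which bears C1, S2 and O8, and partner B is `C[C:5]#[C:4]Br`, which bears C4 and C5.

In partner A, C1 carries a methyl group and a methoxymethyl group and is doubly bonded to S2, and S2 carries O8. In partner B, C4 carries the bromine and C5 carries a methyl group, with a triple bond between the two carbons. The drawing joins C1 to C5 and O8 to C4, so two new bonds form, and the product holds a ring of five atoms: C1, S2, O8, C4 and C5. C1-S2 drops to a single bond, and C5-C4 drops to a double bond.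

From these structures the forecaster reasoned that the alkyne would resist, since its linear carbons would have to bend toward a trigonal arrangement. It thought that the new quaternary centre at C1 would add further resistance. The forecaster judged that the sulfine would be reactive enough to hold the barrier in check. The forecaster reasoned that carbon-carbon bond formation would drive the ring closure, so C1-C5 should be the shorter of the two new bonds at the transition state. It expected O8-C4 to stay longer, with what it mistook for a soft oxygen end (oxygen is the hard end of a sulfine) approaching a carbon that carries a halogen. The forecaster assumed that closing the ring would release a lot of energy. It concluded that the transition state would be central.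

The energies come next. Unless something else is named, an energy here is an electronic energy at ωB97M-V/def2-TZVP on geometries from B3LYP-D3(BJ)/def2-SVP in the gas phase, and a barrier is counted from the complex of the two partners. On the orbital side, the gap from the HOMO of partner B to the LUMO of partner A at B3LYP-D3(BJ)/def2-SVP, 4.9 eV, is smaller than the gap from the HOMO of partner A to the LUMO of partner B at B3LYP-D3(BJ)/def2-SVP, 7.0 eV. Pulling the two molecules into their transition-state shapes costs an electronic distortion energy of partner A of 13.1 kcal/mol at B3LYP-D3(BJ)/def2-SVP in the gas phase and an electronic distortion energy of partner B of 14.4 kcal/mol at B3LYP-D3(BJ)/def2-SVP in the gas phase. Against that cost stands an electronic interaction energy of -11.0 kcal/mol between the two distorted partners at the transition state at B3LYP-D3(BJ)/def2-SVP in the gas phase. The 13.1 kcal/mol of electronic energy to distort partner A, the 14.4 kcal/mol of electronic energy to distort partner B and the electronic interaction energy of -11.0 kcal/mol between them add up to the barrier of 16.5 kcal/mol in electronic energy above the separated molecules at B3LYP-D3(BJ)/def2-SVP in the gas phase. For the climb that starts at the complex, the calculation arrives at a 30.1 kcal/mol barrier in electronic energy above the complex of the two partners at ωB97M-V/def2-TZVP//B3LYP-D3(BJ)/def2-SVP in the gas phase. The blind forecast of 21.0 kcal/mol for the barrier in electronic energy above the complex of the two partners at ωB97M-V/def2-TZVP//B3LYP-D3(BJ)/def2-SVP in the gas phase lies 9.1 kcal/mol under the calculated value. Past the saddle point comes a reaction energy of -46.8 kcal/mol in electronic energy between the minima at the two ends of the path at ωB97M-V/def2-TZVP//B3LYP-D3(BJ)/def2-SVP in the gas phase.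

Now the two new bonds. The saddle point has a C1-C5 distance of 2.33 Å at the transition state. The forecast of 2.25 Å for C1-C5 is 0.08 Å shorter than the calculated value and counts as a hit. On the oxygen side, the optimised structure has an O8-C4 distance of 2.11 Å. The forecast of 2.45 Å for O8-C4 is 0.34 Å longer than the calculated value. The guess that C1-C5 would be shorter than O8-C4 at the transition state does not hold. In the closed ring the calculation places a C1-C5 distance of 1.53 Å at the product end of the path and an O8-C4 distance of 1.35 Å.

For the bonds and atoms at the saddle point, the charges are IAO charges and the bond orders are of Wiberg's kind, in the IAO basis, at B3LYP-D3(BJ)/def2-SVP. The transition state carries C1-C5 with a bond order of 0.30 at the transition state and O8-C4 with a bond order of 0.30. Of the bonds already present, the same structure shows C1-S2 with a bond order of 1.31, C5-C4 with a bond order of 2.40 and S2-O8 with a bond order of 1.15. At the carbon end of partner A, the calculation sets -0.22 e on C1 at the reactant end of the path beside -0.13 e on C1 at the transition state. At the oxygen end, the pair is -0.79 e on O8 at the reactant end of the path and -0.69 e on O8 at the transition state.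

How far have the new bonds come? C1-C5 stands at 30% of its change in bond order, and O8-C4 stands at 28% of its change in bond order. On average the two forming bonds stand at 29% of their change in bond order. The structure also has a synchronicity of 0.95 at the transition state. Along the path the bonds change in one stage. The blind forecast that the transition state would be central does not hold: the saddle point is early.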